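Which bonds between the labelled atoms have to be made and broken in `C[C@@H:9]1[C:5](Cl)=[CH:7][CH2:2][S:3]1(=O)=O>>C/[CH:9]=[C:5](/Cl)[CH:7]=[CH2:2].O=[S:3]=O`, and what does the barrier of this step come to?

As drawn, from left to right, this step is a cheletropic loss of sulfur dioxide from a 3-sulfolene to a diene.

The bonds that have to break are C9-S3 and C2-S3, the two bonds that hold S3 in the ring. No new bond is made between atoms that are separate in the reactant; the remaining changes are changes of order within the carbon chain. C9-C5 rises to a double bond, C7-C2 rises to a double bond, and C5-C7 drops to a single bond.

The reactant is a five-membered ring of S3, C9, C5, C7 and C2, neutral and with no formal charges as drawn. S3 carries two doubly bonded oxygen atoms, and it is joined to the two ends of an unbranched chain of four carbons. At one end of that chain stands C9, a stereocentre that bears a methyl group and one hydrogen. Its neighbour C5 bears the chlorine and is doubly bonded to C7, which bears one hydrogen. At the other end stands C2, a methylene carbon. The chlorine, the methyl group and every hydrogen stay on the atoms that carry them in the reactant, and both oxygen atoms stay on S3.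

New in the diene `[CH2:2]=[CH:7]/[C:5](Cl)=[CH:9]\C` is a methylene end at C2 and, at C9, a carbon of a double bond in place of the stereocentre. As drawn, the methyl group on C9 and the chlorine on C5 stand on opposite sides of the C9-C5 double bond. S3 and its two oxygen atoms form a separate molecule, `O=S=O`.

In this class one molecule passes through the saddle point; level, geometries and harmonic frequencies: B3LYP-D3(BJ)/def2-SVP, gas phase; both barriers count from the reactant at its lowest located minimum.

Added here is the change in zero-point energy, the energy that a molecule's vibrations keep even at absolute zero.

A correction of -2.1 kcal/mol leads from 23.5 kcal/mol in electronic energy to 21.4 kcal/mol with zero-point energy.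

488 reactions of the class are counted: their median correction is -2.0 kcal/mol, and four of five run from -2.2 kcal/mol to -1.7 kcal/mol.

Among these reactions a correction of -2.0 kcal/mol brought the electronic barrier to the one with zero-point energy, within a margin of 0.3 kcal/mol, in at least four cases in five.

23.5 kcal/mol less 2.0 kcal/mol leaves 21.5 kcal/mol; computed: 21.4 kcal/mol; the gap, 0.1 kcal/mol, lies inside the margin. B3LYP-D3(BJ)/def2-SVP puts this step's electronic barrier too low: on the same geometries ωB97M-V/def2-TZVP gives 38.3 kcal/mol.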